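`c1(ccccc1)[C@H]1CC[C@@H](O[CH2:3][C@@H:2]2[N:9]([CH2:10][CH2:7][CH2:1][C@@H:4]2[NH:8]S(C)(=O)=O)[C:5](=O)[O:6]CC)CC1`

Every bond stays in place on both sides of this step: the ethyl carbamate on N9, the methylsulfonyl group on N8 at C4, and the arm on C2 that runs from C3 through an ether oxygen to a cyclohexane ring carrying a phenyl group. We draw it once, for start and end alike: `c1(ccccc1)[C@H]1CC[C@@H](O[CH2:3][C@@H:2]2[N:9]([CH2:10][CH2:7][CH2:1][C@@H:4]2[NH:8]S(C)(=O)=O)[C:5](=O)[O:6]CC)CC1` The moving part we trace along C10-C7-C1-C4-C2-N9, with N9 bonded back to C10. No bond forms or breaks: this is a piperidine ring moving out of its chair. We take our numbers from a single source. A neural network potential named OrbMol v2 supplied both energies and geometries.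

The forecaster, with only the drawing and the motion in hand, reasoned that the carbamate kept N9 nearly flat and conjugated with C5, which made the ring somewhat easier to distort around N9 and removed some torsional cost at that end. It read the axial C3 on C2 as a way of avoiding a severe clash with the carbamate plane, and it judged that the twist-boat would keep C3 roughly pseudoaxial and not pay that strain in full. The forecaster then noted that N8 on C4, equatorial and gauche to C3, allowed a weak hydrogen bond from its hydrogen to the ether oxygen or the carbamate carbonyl, and it expected twisting about C2-C4 to lose some of that attraction, adding a little to both barrier and end energy. It placed the barrier at the eclipsing of the half-chair stage, mostly along the C1, C4, C2 segment, where substituents crowd. It judged that the flat nitrogen would lower this barrier about as much as the substituents raised it, leaving it near the ordinary ring value. For the twist-boat, it supposed that relief of strain and loss of contacts roughly cancelled.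

We now set the calculated path beside that reasoning. In the chair, N8 on C4 is equatorial and C3 on C2 is axial. The path starts from this chair, which need not be the lower one. A chair lies at the start and a twist-boat at the end. Numbers mean gas-phase electronic energy, counted from the first minimum, unless noted. The path passes through a saddle point 7.3 kcal/mol above the start in electronic energy. The path began from a single initial conformer. The guess for the barrier in electronic energy, 9.5 kcal/mol, was 2.2 kcal/mol too high. We also write down 8.0 kcal/mol as the free energy of activation at 298 K (low modes after Grimme). The same saddle gives 4.8 kcal/mol in electronic energy for the reverse step. At the top the ring's puckering amplitude comes to 0.55 Å; it is 0.55 Å in the chair and 0.74 Å in the twist-boat. At the top the departure from flat about C5-N9 comes to about 0°. The potential was fitted to ωB97M-V/def2-TZVPD. Counted from the start, the final form is 2.5 kcal/mol higher in electronic energy. The guess for end minus start in electronic energy, 5.0 kcal/mol, ended up 2.5 kcal/mol too high. In free energy at 298 K the end lies at 3.0 kcal/mol against the start. The other chair lies beyond this step and was left out.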